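Start with what is drawn on the board, and read it slowly: `[CH:6]#[N+:9][NH-:5].c1ccc(C[C:8]#[CH:1])nc1>>c1ccc(C[c:8]2[nH:5][n:9][cH:6][cH:1]2)nc1`. On the left you have a chain of three heavy atoms. C6 carries one hydrogen and a triple bond to N9, which bears the positive charge, and N5 carries one hydrogen and the negative charge. Next to it stands a terminal alkyne. C1 carries only a hydrogen, while C8 carries a methylene group, and that methylene links to a pyridine ring at the carbon next to the ring nitrogen. What must happen? Two bonds form, C6-C1 and N5-C8, and the drawn product has a five-membered ring running through C8, N5, N9, C6 and C1. The methylene group stays on C8.

As drawn, from left to right, this step is a 1,3-dipolar cycloaddition of a nitrile imine to an alkyne.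

What could you forecast from these drawings alone? The forecaster reasoned that a nitrile imine was a very reactive dipole with a small energy gap to an alkyne. It reasoned that the pyridine ring was too far away to activate or retard the alkyne much. The barrier should then be low. The reaction energy should be very strongly negative. The forecaster argued that pi bonds of a high-energy dipole would be traded for two sigma bonds. It expected the new pyrazole ring to add to that gain.

Now for the numbers: what follows is electronic energy at ωB97M-V/def2-TZVP on geometries from B3LYP-D3(BJ)/def2-SVP in the gas phase, with each barrier counted from the separated molecules, wherever nothing else is named. How high is the climb? The calculation finds a barrier that comes to 8.9 kcal/mol in electronic energy above the separated molecules at ωB97M-V/def2-TZVP//B3LYP-D3(BJ)/def2-SVP in the gas phase. The blind forecast of 9.0 kcal/mol for the barrier in electronic energy above the separated molecules at ωB97M-V/def2-TZVP//B3LYP-D3(BJ)/def2-SVP in the gas phase was 0.1 kcal/mol too high, which counts as a hit.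

From where did you just count? You counted from the two molecules lying apart. They also form a complex at the reactant end of the path, and that gives you a second starting point. From there you have a barrier that comes to 14.5 kcal/mol in electronic energy above the complex of the two partners at ωB97M-V/def2-TZVP//B3LYP-D3(BJ)/def2-SVP in the gas phase. How far apart do the two starting points lie on the geometries' own level? Counted from the complex of the two partners the barrier in electronic energy at B3LYP-D3(BJ)/def2-SVP in the gas phase is 9.5 kcal/mol higher than counted from the separated molecules. The depth of the complex is no sharp number here: in a double-zeta basis close partners borrow each other's basis functions, and that lowers both the complex and the transition state by a few kcal/mol against the separated molecules.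

Now keep the structures as they are and change only the method. One set of structures, the saddle point and the minima on both sides as optimised at B3LYP-D3(BJ)/def2-SVP, gives a barrier in electronic energy above the separated molecules in the gas phase of 3.7 kcal/mol at B3LYP-D3(BJ)/def2-SVP, 3.1 kcal/mol at B3LYP-D3(BJ)/6-31G(d), 9.1 kcal/mol at ωB97X-D/6-311+G(d,p), 10.7 kcal/mol at ωB97X-D/def2-TZVP and 8.9 kcal/mol at ωB97M-V/def2-TZVP. Take the changes one at a time, each against the level of the geometries. In electronic energy in the gas phase, the change from B3LYP-D3(BJ)/def2-SVP to B3LYP-D3(BJ)/6-31G(d)//B3LYP-D3(BJ)/def2-SVP moves the barrier, counted from the separated molecules, by 0.6 kcal/mol: the two values count as about the same. What does the next change do? In electronic energy in the gas phase, the change from B3LYP-D3(BJ)/def2-SVP to ωB97X-D/6-311+G(d,p)//B3LYP-D3(BJ)/def2-SVP raises the barrier, counted from the separated molecules, by 5.4 kcal/mol. And the third? In electronic energy in the gas phase, the change from B3LYP-D3(BJ)/def2-SVP to ωB97X-D/def2-TZVP//B3LYP-D3(BJ)/def2-SVP raises the barrier, counted from the separated molecules, by 7.0 kcal/mol.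

Where does the step lead? The path ends with a reaction energy that comes to -107.8 kcal/mol in electronic energy between the minima at the two ends of the path at ωB97M-V/def2-TZVP//B3LYP-D3(BJ)/def2-SVP in the gas phase. The geometries' own level gives a reaction energy that comes to -104.0 kcal/mol in electronic energy between the minima at the two ends of the path at B3LYP-D3(BJ)/def2-SVP in the gas phase. The separate molecules give a reaction energy that comes to -113.4 kcal/mol in electronic energy between the separate, relaxed molecules of the two sides at ωB97M-V/def2-TZVP//B3LYP-D3(BJ)/def2-SVP in the gas phase. The blind forecast of -82.0 kcal/mol for the reaction energy in electronic energy between the separate, relaxed molecules of the two sides at ωB97M-V/def2-TZVP//B3LYP-D3(BJ)/def2-SVP in the gas phase was 31.4 kcal/mol too high.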